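The starting molecule `Fc1c(F)c(F)c([C:9]2=[CH:1][CH:7]=[CH:3][C@H:5]2[SiH3:8])c(F)c1F` is a five-membered carbon ring with two substituents, a pentafluorophenyl group and a silyl group. The silicon, Si8, sits on C5, the one ring carbon drawn without a double bond. C1-C9 and C3-C7 are the drawn double bonds. C5 has two ring neighbours, C3 and C9. C3 carries a hydrogen and nothing else outside the ring, while C9 carries the pentafluorophenyl group. What has to be known before anything is claimed? To begin with, which atom receives silicon, and these two neighbours are the candidates.

Path 1 is the reaction `Fc1c(F)c(F)c([C:9]2=[CH:1][CH:7]=[CH:3][C@H:5]2[SiH3:8])c(F)c1F>>Fc1c(F)c(F)c([C:9]2=[CH:5][C@H:3]([SiH3:8])[CH:7]=[CH:1]2)c(F)c1F`. Here Si8-C5 breaks and Si8-C3 forms, C5-C9 and C7-C1 each rise to a double bond, and C3-C7 and C1-C9 each drop to a single bond. In the drawn product the aryl group still stands on a doubly bonded carbon. Path 2 is the reaction `Fc1c(F)c(F)c([C:9]2=[CH:1][CH:7]=[CH:3][C@@H:5]2[SiH3:8])c(F)c1F>>Fc1c(F)c(F)c([C@@:9]2([SiH3:8])[CH:1]=[CH:7][CH:3]=[CH:5]2)c(F)c1F`. Here Si8-C5 breaks and Si8-C9 forms, C5-C3 and C1-C7 each rise to a double bond, and C9-C1 and C7-C3 each drop to a single bond. In this drawn product C9 carries both the aryl group and the silyl group. The reactants drawn for the two paths are mirror images, but either enantiomer can take either path.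

What could one expect from these drawings alone? The forecaster reasoned that migration to C3 would leave the aryl group conjugated with the diene throughout. The forecaster reasoned that silicon moving toward C9 would have to pass close to the ortho fluorines of the aryl ring. The forecaster reasoned that the new saturated centre at C9 would twist the aryl group out of conjugation. The forecaster argued that these penalties would fall on path 2 alone, and that the transition state leading to the quaternary carbon would be raised. The forecaster expected that the shift toward the unsubstituted carbon would have the lower barrier, and that a gap of its own estimate would separate the two.

Energies need a convention: unless something else is named, an energy here is an electronic energy at ωB97M-V/def2-TZVP on geometries from B3LYP-D3(BJ)/def2-SVP in the gas phase, and a barrier is counted from the reactant at its lowest located minimum. As to the two barriers, the blind forecast that path 1 would have the lower barrier holds: the barrier in electronic energy above the reactant at its lowest located minimum at ωB97M-V/def2-TZVP//B3LYP-D3(BJ)/def2-SVP in the gas phase on path 1, 12.7 kcal/mol, is lower than that on path 2, 15.4 kcal/mol. The blind forecast of 2.5 kcal/mol for the gap by which path 1 would lie below the other, both barriers taken in electronic energy above the reactant at its lowest located minimum at ωB97M-V/def2-TZVP//B3LYP-D3(BJ)/def2-SVP in the gas phase, came out 0.2 kcal/mol too small, which counts as a hit.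

Does that gap stand as a number of its own? In the calculation, the barrier in electronic energy above the reactant at its lowest located minimum at ωB97M-V/def2-TZVP//B3LYP-D3(BJ)/def2-SVP in the gas phase of path 2 lies 2.7 kcal/mol above that of path 1, and path 1 is favoured over path 2, of the paths computed.

A pair of barriers still leaves open what goes on at the two saddle points. What has to be known there is how the bonds stand and where the charge sits. Both need a definition: by bond order is meant the Wiberg bond order in the IAO basis, by charge the IAO charge, at B3LYP-D3(BJ)/def2-SVP. Where on the way from reactant to product do the saddle points stand? The transition state is central in both paths. The bonds to watch are the pair that forms and breaks in each path: Si8-C3 with Si8-C5, and Si8-C9 with Si8-C5. How far has each pair come? The mean share of their change in bond order that the two forming and breaking bonds have made at the transition state of path 2, 59%, is larger than that at the transition state of path 1, 50%. Inside path 2, does one bond of the pair outrun the other? Si8-C5 and Si8-C9 are about equally far along at the transition state of path 2.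

What of silicon and C5, the atoms present in both pairs? The two paths are about the same in the charge on Si8, the charge on C5 and the synchronicity, all at the transition state. Now the receiving carbon, C3 in one path and C9 in the other. The optimised structures show C3 with a charge of -0.23 e at the transition state of path 1, and C9 with a charge of -0.12 e at the transition state of path 2.

All of this concerns the saddle points. What about the end of each path? The drawn products tell where the groups sit, and their energies have to come from the calculation. The reaction energy in electronic energy between the separate, relaxed molecules of the two sides at ωB97M-V/def2-TZVP//B3LYP-D3(BJ)/def2-SVP in the gas phase on path 2, 6.9 kcal/mol, is higher than that on path 1, 0.8 kcal/mol.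

And on the level used for the geometries themselves? The barrier in electronic energy above the reactant at its lowest located minimum at B3LYP-D3(BJ)/def2-SVP in the gas phase on path 2, 17.7 kcal/mol, is higher than that on path 1, 14.8 kcal/mol.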